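A: On the left of `COc1ccc(/[N:5]=[C:7](\C)[CH-:1][N+:3]#[C:2]C)cc1>>COc1ccc(-[n:5]2[c:2](C)[n:3][cH:1][c:7]2C)cc1`, N5 carries the para-methoxyphenyl ring and is double-bonded to C7, and C7 carries a methyl group. C7 is also bonded to C1, which has one hydrogen and the formal negative charge. C1 is bonded to N3, which bears the formal positive charge and a triple bond to C2, and C2 carries the second methyl group.

B: So one open chain runs from N5 through C7, C1 and N3 to C2. What does the right side ask of it?

A: The two ends of that chain join. C2-N5 forms, and it is the one new bond. No bond breaks and no atom leaves: one reactant, one product.

B: What ring does that give?

A: The product as drawn has a five-membered ring of two nitrogens and three carbons.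

B: And the multiple bonds of the chain?

A: On the left, C2-N3 is a triple bond and C7-N5 a double bond; on the right, both are bonds of the ring. C1-C7, a single bond on the left, gains double-bond character.

B: Where do the substituents end up?

A: The para-methoxyphenyl ring stays on N5, and the methyl groups stay on C2 and C7, the two ring carbons bonded to N5. The two formal charges of the left side are gone on the right.

B: How high is the barrier to this closure?

A: Energies are electronic, at B3LYP-D3(BJ)/def2-SVP; the barrier is counted from the minimum at the reactant end of the path; each number in a solvent rests on single points at the gas-phase geometries and is set against the gas phase; 0.5 kcal/mol or less counts as about the same.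

B: For the closure of C2-N5, the calculation finds a barrier of 1.3 kcal/mol in the gas phase.

A: C2 ends up bonded to N3, N5 and its methyl group.

B: With the conductor-like model, acetonitrile raises the barrier by 1.1 kcal/mol; toluene raises it by 0.6 kcal/mol.

A: C1 stays bonded to N3 and keeps its hydrogen.

B: With SMD, acetonitrile raises the barrier by 1.1 kcal/mol; toluene raises it by 0.5 kcal/mol: the second counts as about the same as in the gas phase.

A: Which of the two continuum models is used, the conductor-like one or SMD, moves the barrier by no more than 0.5 kcal/mol for either solvent.

B: By charge is meant the IAO charge.

A: The labelled atoms are C1, the carbon with the hydrogen; C2, the carbon with the methyl group at the far end of the chain; N3, the nitrogen between C1 and C2; N5, the nitrogen on the para-methoxyphenyl ring; and C7, the carbon with the other methyl group: C2-N5 forms, and C1-C7, C2-N3 and C7-N5 change order.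

B: At the transition state the labelled atoms bear about as much charge, signs aside, as at the reactant end of the path.

A: In every 100 steps computed alike whose labelled atoms bear about as much charge, signs aside, at the transition state, acetonitrile in the conductor-like model lowers the barrier in 46, raises it in 18 and leaves it about the same in 36: this step belongs to the 18 with the higher barrier; in SMD acetonitrile raises this step's barrier.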